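How high is the barrier of this step, when one saddle point can be quoted with several different numbers?

Start with the drawing: `c1ccc([N-:6][N+:5]#[CH:4])cc1.C[C:8]#[C:9]c1ccco1>>C[c:8]1[n:6](-c2ccccc2)[n:5][cH:4][c:9]1-c1ccco1`. On the left, C4 carries a single hydrogen and is bonded to N5, and N5 is bonded to N6. As drawn, N5 bears the positive charge and N6 the negative one, and N6 also carries a phenyl ring. In the alkyne, C8 carries a methyl group and C9 carries a furyl ring. Two bonds form, C4-C9 and N6-C8. The product holds a five-membered ring, and each of the groups named above stays on its atom.

The step drawn here, read from left to right, is a 1,3-dipolar cycloaddition of a nitrile imine to an alkyne.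

Let us stay with the structures a little longer and ask what one would expect from them alone. The forecaster reasoned that an alkyne substituted at both ends would add less readily than a terminal one. It thought that conjugation of the furyl ring would cost some distortion energy. The forecaster judged a nitrile imine to be a reactive dipole. It expected the barrier to be settled between these opposing pulls. The forecaster reasoned that two pi bonds would be traded for two sigma bonds. It expected the step to release energy because a new aromatic ring would form straight from the alkyne. It thought that lost stabilisation of the dipole would give back part of that gain.

Several numbers can be correct for one saddle point, so we must first fix what is being counted. Barriers are counted from the separated molecules; unless something else is named they are given in electronic energy, in the gas phase, at ωB97M-V/def2-TZVP//B3LYP-D3(BJ)/def2-SVP. On that footing, the calculation finds an 8.0 kcal/mol barrier in electronic energy above the separated molecules at ωB97M-V/def2-TZVP//B3LYP-D3(BJ)/def2-SVP in the gas phase. As for the height of this climb, the blind forecast of 14.0 kcal/mol for the barrier in electronic energy above the separated molecules at ωB97M-V/def2-TZVP//B3LYP-D3(BJ)/def2-SVP in the gas phase came out 6.0 kcal/mol too high.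

Now leave the structures alone and change only the method that prices them. Keeping the structures of the saddle point and of the minima on both sides as B3LYP-D3(BJ)/def2-SVP gave them, the barrier in electronic energy above the separated molecules in the gas phase is 4.5 kcal/mol at B3LYP-D3(BJ)/def2-SVP, 9.4 kcal/mol at M06-2X/def2-TZVP, 6.5 kcal/mol at PBE0-D3(BJ)/def2-TZVP, 7.3 kcal/mol at ωB97X-D/def2-SVP and 8.0 kcal/mol at ωB97M-V/def2-TZVP.

Each of the other methods can also be read as a shift from the one that supplied the geometries. Set against B3LYP-D3(BJ)/def2-SVP, M06-2X/def2-TZVP//B3LYP-D3(BJ)/def2-SVP raises the barrier, counted from the separated molecules, by 4.9 kcal/mol, both in electronic energy in the gas phase. In the same way, set against B3LYP-D3(BJ)/def2-SVP, PBE0-D3(BJ)/def2-TZVP//B3LYP-D3(BJ)/def2-SVP raises the barrier, counted from the separated molecules, by 2.0 kcal/mol, both in electronic energy in the gas phase. Likewise, set against B3LYP-D3(BJ)/def2-SVP, ωB97X-D/def2-SVP//B3LYP-D3(BJ)/def2-SVP raises the barrier, counted from the separated molecules, by 2.8 kcal/mol, both in electronic energy in the gas phase.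

That leaves the question of where the step leads. The path closes with a reaction energy of -101.9 kcal/mol in electronic energy between the minima at the two ends of the path at ωB97M-V/def2-TZVP//B3LYP-D3(BJ)/def2-SVP in the gas phase. It also carries a reaction energy of -95.9 kcal/mol in electronic energy between the minima at the two ends of the path at B3LYP-D3(BJ)/def2-SVP in the gas phase. The two sides show a reaction energy of -108.8 kcal/mol in electronic energy between the separate, relaxed molecules of the two sides at ωB97M-V/def2-TZVP//B3LYP-D3(BJ)/def2-SVP in the gas phase. The blind forecast of -75.0 kcal/mol for the reaction energy in electronic energy between the separate, relaxed molecules of the two sides at ωB97M-V/def2-TZVP//B3LYP-D3(BJ)/def2-SVP in the gas phase came out 33.8 kcal/mol too high.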